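Looking at `C[O:5][C@H:3](O)[C:7](=O)[O:9]C` beside `C[O:5][C:7](=O)[C@H:3](O)[O:9]C`, the forecaster thought of an exchange of two like groups between neighbouring carbons. The forecaster reasoned that the two migrating methoxy groups are identical, so that both sides should be the same compound apart from which oxygen sits on which carbon. From that it reasoned that the transition state would be symmetric and central. The forecaster pictured each oxygen bridging the two carbons, and it reasoned that C3-O5 and C3-O9 would therefore have the same length at the saddle point. That length was expected to lie beyond a normal single bond and short of a mere contact.

On the barrier, the forecaster argued that both carbons would have to carry two partly bonded oxygens at once. It reasoned that the carbonyl group on C7 would give up conjugation, and that the lone pairs of the bridging oxygens would be poorly placed to help. The forecaster thought that the hydroxyl group on C3 and the carbonyl oxygen could soften the cost somewhat, but it concluded that the exchange should be very costly.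

Let us put on the board what we can read off ourselves. In the reactant, C3 bears a hydroxyl group and the methoxy oxygen O5, and its neighbour C7 is the ester carbon with the methoxy oxygen O9. Two bonds break, C3-O5 and C7-O9. Two bonds form, C3-O9 and C7-O5. The reacting atoms C3, O5, C7 and O9 make a ring of four atoms at the transition state.

Now the geometry. The calculation gives 2.21 Å for C3-O5 and 1.49 Å for C7-O9 and 2.21 Å for C3-O9 and 1.49 Å for C7-O5 at the transition state. We see two pairs of distances on the board, one pair at each carbon, and we set the two bonds that break side by side: C7-O9 at the transition state, 1.49 Å, is shorter than C3-O5, 2.21 Å.

What do the bond orders say? A word on definitions before we write any down: charges are IAO charges and bond orders are Wiberg bond orders in the IAO basis, at B3LYP-D3(BJ)/def2-SVP on the data set's geometries. At C3 the calculation gives C3-O5 with a bond order of 0.17 at the transition state and C3-O9 with a bond order of 0.17. At C7 it gives C7-O9 with a bond order of 0.75 and C7-O5 with a bond order of 0.75. On the shares of change for the bonds that break: C3-O5 has made 84% of its change in bond order, and C7-O9 has made 32% of its change in bond order. For the bonds that form: C3-O9 has made 16% of its change in bond order, and C7-O5 has made 66% of its change in bond order. Over all four bonds, on average the four forming and breaking bonds stand at 50% of their change in bond order. For the charges, the calculation puts 0.24 e on C3 and 0.55 e on C7, and the two oxygens carry -0.43 e on O9 and -0.43 e on O5.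

How high does all this sit? We fix the convention: barriers are counted from the reactant as the data set optimised it on its own; unless something else is named they are given in electronic energy, in the gas phase, at B3LYP-D3/TZVP. The energies are the RGD1 data set's own, at B3LYP-D3/TZVP; the set assigned the saddle point to this reaction with a trained classifier and reports no path followed from it at a DFT level; bond orders and charges are ours, at B3LYP-D3(BJ)/def2-SVP on the data set's geometries. The data set lists this step in the opposite direction: the side told here as the reactant is the one that it lists as the product, and the barrier told here is counted from the data set's own energies of the saddle point and of that side. With that agreed, the calculation gives a 69.8 kcal/mol barrier in electronic energy at B3LYP-D3/TZVP in the gas phase (above the reactant as the data set optimised it on its own). Between the two sides it gives a -2.4 kcal/mol reaction energy in electronic energy at B3LYP-D3/TZVP in the gas phase (between the molecules of the two sides, each as the data set optimised it on its own). For the way back it gives a 72.2 kcal/mol reverse barrier in electronic energy at B3LYP-D3/TZVP in the gas phase (above the product as the data set optimised it on its own).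

We go down the list item by item. On the position of the transition state: the blind forecast that the transition state would be central holds: the transition state is central. On the breaking bond at C3: the blind forecast of 1.95 Å for C3-O5 at the transition state is 0.26 Å shorter than the calculated value. On the forming bond at C3: the forecast of 1.95 Å for C3-O9 is 0.26 Å shorter than the calculated value. On the barrier: the blind forecast of 55.0 kcal/mol for the barrier in electronic energy at B3LYP-D3/TZVP in the gas phase (above the reactant as the data set optimised it on its own) lies 14.8 kcal/mol under the calculated value.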